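Which groups sit on and next to the reacting atoms of this enal? The step as drawn is `C/[C:3]([CH3:9])=[C:4](\c1cccc(C#N)c1)[CH:5]=[O:8]>>C[C:3](=[CH2:9])/[C:4](c1cccc(C#N)c1)=[CH:5]\[OH:8]`.

The step drawn here, read from left to right, is a [1,5] sigmatropic shift of hydrogen from a methyl group, cis to the carbonyl group, to the oxygen of an enone or enal, giving a dienol.

What is the reactant? C5 is a formyl carbon: it carries one hydrogen, is double-bonded to O8 and stands on C4. C4 also bears a phenyl ring with a cyano group meta to that attachment, and it is double-bonded to C3. C3 bears two methyl groups, and one of these, C9, holds H9.

What is the product? It is a dienol, with a hydroxyl group on C5 and a methylene end at C9, beside one methyl group on C3.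

Which bonds change? H9 passes from C9 to O8: the C9-H9 bond breaks and the H9-O8 bond forms. Along the chain between these two atoms, C9-C3 rises to a double bond, C3-C4 drops to a single bond, C4-C5 rises to a double bond and C5-O8 drops to a single bond.

Every barrier is taken from the reactant at its lowest located minimum; nothing was optimised in a solvent model: the gas-phase geometries are kept, and the energy in such a model is computed on them as they are; all barriers rest on electronic energies from B3LYP-D3(BJ)/def2-SVP.

This step has a barrier of 25.4 kcal/mol in the gas phase and one of 26.1 kcal/mol in a conductor-like polarizable continuum model of acetonitrile: the change of medium shifts the barrier by +0.7 kcal/mol.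

Taking the 169 counted steps of the class together, the median shift of the barrier is +1.1 kcal/mol; eight of ten lie between +0.7 kcal/mol and +1.5 kcal/mol; this step belongs to those counted and lies at the lower edge of that span.

If a further step of this class is in question, the barrier in the gas phase plus 1.1 kcal/mol serves as the estimate of the one in the conductor-like model of acetonitrile, plus or minus 0.4 kcal/mol, the span's greatest distance from the median; the margin is on the shift alone, not on how true the continuum model is.

For the step at hand, 25.4 kcal/mol plus 1.1 kcal/mol gives 26.5 kcal/mol, while the conductor-like model of acetonitrile gives 26.1 kcal/mol; the two lie 0.4 kcal/mol apart, inside the margin; with nothing added the gap would be 0.7 kcal/mol.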